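In the reaction as drawn, `c1coc([C:6]#[CH:5])c1.C[S:8][OH:4]>>C[S@@:8]([C:6](c1ccco1)=[CH2:5])=[O:4]`, C6 of the triple bond carries a furan ring, and C5, the terminal carbon of that triple bond, carries one hydrogen. The furan ring has five atoms, one of them oxygen, and the ethynyl group stands on the ring carbon next to that oxygen. The other molecule is a sulfenic acid: its sulfur, S8, bears a methyl group and O4, and O4 bears H4. The two molecules meet at the two alkyne carbons, C5 and C6, and at the sulfur and hydrogen of the acid. The O4-H4 bond breaks and H4 passes to C5, where the C5-H4 bond forms. In the same step S8 attaches to the furan-bearing carbon, and the C6-S8 bond forms. C5-C6, a triple bond in the alkyne, and O4-S8, a single bond in the acid, are double bonds in the product. There C5 is a methylene end bearing the former H4, C6 bears S8 beside the furan ring, and O4, now free of hydrogen, is the oxygen of a sulfoxide at S8. This reaction's class has a card (a summary in numbers, counted over reactions of one class), which rests on 37 reactions of our own computing; each is, as drawn, a syn addition of a sulfenic acid to an alkyne over five centres, giving the vinyl sulfoxide; these reactions all pair ethyne with a sulfenic acid, or a terminal alkyne with methanesulfenic acid or another sulfenic acid; in all they have 10 to 16 non-hydrogen atoms. The card's reactions differ from one another in the group on the triple bond and the group on the sulfur of a sulfenic acid. Electronic energies throughout, at ωB97M-V/def2-TZVP//B3LYP-D3(BJ)/def2-SVP in the gas phase; barriers are measured from the separated molecules. The card's median barrier is 13.1 kcal/mol, and eight of ten of its barriers lie between 11.6 kcal/mol and 16.1 kcal/mol. The card's test on itself: each member is left out in turn and given the median of the others; the mean absolute error is 1.6 kcal/mol, and 73% of the estimates lie within two kcal/mol. Left out in its turn, this reaction is given 13.1 kcal/mol. Calculated, this reaction's barrier is 11.0 kcal/mol. This reaction's barrier falls under the lower end of the span of eight of ten of the card's barriers. By 2.1 kcal/mol the estimate is too high: a miss larger than the card's mean error, 1.6 kcal/mol. At the saddle point, C5-H4 measures 1.38 Å to 1.49 Å in eight of ten of the card's reactions, 1.44 Å by the card's estimate and 1.51 Å in the calculation; C6-S8 measures 2.36 Å to 2.46 Å in eight of ten of the card's reactions, 2.40 Å by the card's estimate and 2.36 Å in the calculation; O4-H4 measures 1.13 Å to 1.21 Å in eight of ten of the card's reactions, 1.17 Å by the card's estimate and 1.12 Å in the calculation.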